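Let us start with what we can read off the board. The first molecule is the nitrone `CC[N+:1](=[CH2:9])[O-:6]`. An ethyl group stands on N1, C9 is a bare methylene end joined to N1 by a double bond, and O6 hangs on N1 by a single bond. C9 and O6 are the two outer atoms of this unit, with N1 between them. The partner is the alkyne `FC(F)C[C:2]#[CH:7]`. C2 and C7 share the triple bond. C7 carries only a hydrogen, while C2 carries a difluoroethyl chain, and a methylene group stands between C2 and the carbon that bears the two fluorines.

Each outer atom of the nitrone can go to either end of the triple bond, and that is our fork. One path is `CC[N+:1](=[CH2:9])[O-:6].FC(F)C[C:2]#[CH:7]>>CC[N:1]1[CH2:9][C:2](CC(F)F)=[CH:7][O:6]1`, the substituted carbon at carbon path: C9-C2 forms and O6-C7 forms in the same step. The other is `CC[N+:1](=[CH2:9])[O-:6].FC(F)C[C:2]#[CH:7]>>CC[N:1]1[CH2:9][CH:7]=[C:2](CC(F)F)[O:6]1`, the substituted carbon at oxygen path: C9-C7 forms and O6-C2 forms in the same step. The drawn products are the two five-membered rings `CCN1CC(CC(F)F)=CO1` and `CCN1CC=C(CC(F)F)O1`, and they differ only in where the chain stands on the ring.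

What would one expect from the drawings alone? The forecaster thought that the fluorines would pull on the triple bond only weakly. It reasoned that C9 would come closest to the alkyne at the transition state. Bringing C9 onto C2 would force the chain against the nitrone framework, and bringing it onto C7 would leave the chain clear of it. The forecaster mistook C9 for the nucleophilic end, which in a nitrone is the oxygen, and argued that an alkyl substituent would raise the orbital coefficient at C7, and that C9 would seek out C7 on that count as well. The forecaster reasoned that both effects would point the same way. The forecaster expected that the substituted carbon at oxygen path would have the lower barrier, and it guessed a definite size for the gap.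

The setting, unless another is named: electronic energy, ωB97M-V/def2-TZVP//B3LYP-D3(BJ)/def2-SVP, the gas phase, with a barrier measured from the separated molecules. On the order of the two barriers, the blind forecast that the substituted carbon at oxygen path would have the lower barrier holds: the barrier in electronic energy above the separated molecules at ωB97M-V/def2-TZVP//B3LYP-D3(BJ)/def2-SVP in the gas phase on the substituted carbon at oxygen path, 11.1 kcal/mol, is lower than that on the substituted carbon at carbon path, 12.6 kcal/mol. The blind forecast of 2.0 kcal/mol for the gap by which the substituted carbon at oxygen path would lie below the other, both barriers taken in electronic energy above the separated molecules at ωB97M-V/def2-TZVP//B3LYP-D3(BJ)/def2-SVP in the gas phase, came out 0.5 kcal/mol too large, which counts as a hit.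

The substituted carbon at oxygen path is favoured over the substituted carbon at carbon path, of the paths computed. In the calculation, the barrier in electronic energy above the separated molecules at ωB97M-V/def2-TZVP//B3LYP-D3(BJ)/def2-SVP in the gas phase of the substituted carbon at oxygen path lies 1.5 kcal/mol below that of the substituted carbon at carbon path. We can also read the two barriers from the method that supplied the geometries. The barrier in electronic energy above the separated molecules at B3LYP-D3(BJ)/def2-SVP in the gas phase on the substituted carbon at carbon path, 6.9 kcal/mol, and that on the substituted carbon at oxygen path, 6.2 kcal/mol, are about the same. The ring products come next, and the reaction energy in electronic energy between the separate, relaxed molecules of the two sides at ωB97M-V/def2-TZVP//B3LYP-D3(BJ)/def2-SVP in the gas phase on the substituted carbon at oxygen path, -53.3 kcal/mol, is lower than that on the substituted carbon at carbon path, -50.7 kcal/mol.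

Now we go back to the saddle points, where the reacting atoms form a ring of five atoms on both paths. For all we say on bonds and charges, by bond order is meant the Wiberg bond order in the IAO basis, by charge the IAO charge, at B3LYP-D3(BJ)/def2-SVP. The transition state is early in both paths. The two paths are about the same in the mean share of their change in bond order that the two forming bonds have made and the charge on C9, all at the transition state. We can spend our attention on what separates the two.

One difference lies in how evenly the two new bonds have come along. The synchronicity at the transition state of the substituted carbon at carbon path, 0.93, is larger than that at the transition state of the substituted carbon at oxygen path, 0.85. At the transition state of the substituted carbon at carbon path, C9-C2 and O6-C7 are about equally far along.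

Then the charges. On the alkyne carbons we read -0.10 e on C2 at the transition state of the substituted carbon at carbon path and -0.16 e on C7. The other path shows 0.02 e on C2 at the transition state of the substituted carbon at oxygen path and -0.26 e on C7. That leaves O6, the atom that ends up in the new ring on both paths. The charge on O6 at the transition state of the substituted carbon at oxygen path, -0.47 e, is more negative than that at the transition state of the substituted carbon at carbon path, -0.43 e. Does the charge on O6 at the transition state go along with the barrier here?

In this pair the lower barrier in electronic energy above the separated molecules at ωB97M-V/def2-TZVP//B3LYP-D3(BJ)/def2-SVP in the gas phase goes with the more negative charge on O6 at the transition state.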